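`CC[c:3]1o[cH:8][cH:2][cH:1]1.C[N:5]=[O:9]`

The reacting atoms form a ring of six at the transition state, endo in both members: C3, C1, C2, C8, O9 and N5. Two new bonds close that ring, C3-N5 and C8-O9. Around it, C1-C2 rises to a double bond, while C3-C1, C2-C8 and N5-O9 each drop to a single bond. The ethyl member starts from `CC[c:3]1[cH:1][cH:2][cH:8]o1`, the methoxy member from `CO[c:3]1[cH:1][cH:2][cH:8]o1`, and both react with `C[N:5]=[O:9]`. The one change is the group on C3, and C3 gains a bond in this step. What does putting methoxy in place of ethyl on that atom do to the barrier? Does the new bond at C3 respond, or the one at C8, which carries only hydrogen?

What follows is electronic energy at ωB97M-V/def2-TZVP on geometries from B3LYP-D3(BJ)/def2-SVP in the gas phase wherever nothing else is named, with each barrier counted from the separated molecules. The calculation finds that from the ethyl member to the methoxy member the barrier in electronic energy above the separated molecules at ωB97M-V/def2-TZVP//B3LYP-D3(BJ)/def2-SVP in the gas phase goes down by 3.7 kcal/mol, from 16.7 kcal/mol to 13.0 kcal/mol.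

Now the transition states, beginning at the carbon that carries the group. For what comes next, bond orders are Wiberg bond orders in the IAO basis, at B3LYP-D3(BJ)/def2-SVP. The optimised saddle points have C3-N5 at 1.68 Å and C8-O9 at 2.04 Å at the transition state of the ethyl member, and C3-N5 at 1.67 Å and C8-O9 at 2.08 Å at the transition state of the methoxy member. The two members are about the same in the C3-N5 distance, the share of its change in bond order that C3-N5 has made and the share of its change in bond order that C8-O9 has made, all at the transition state.

The carbon that carries only hydrogen comes next. C8-O9 at the transition state of the ethyl member, 2.04 Å, is shorter than that bond at the transition state of the methoxy member, 2.08 Å.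

Which of the two new bonds has come further within each member? At the transition state of the ethyl member, C8-O9 is less advanced than C3-N5, and at the transition state of the methoxy member, C3-N5 is further along than C8-O9. And where on the path does the saddle point lie? The transition state is central in both members.

The step closes on `CC[C@@]12C=C[C@@H](ON1C)O2` for ethyl and `CO[C@@]12C=C[C@@H](ON1C)O2` for methoxy. For these two products, the reaction energy in electronic energy between the separate, relaxed molecules of the two sides at ωB97M-V/def2-TZVP//B3LYP-D3(BJ)/def2-SVP in the gas phase for the methoxy member, -11.2 kcal/mol, is lower than that for the ethyl member, -6.7 kcal/mol.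

The method that supplied the geometries has barriers of its own, and there the barrier in electronic energy above the separated molecules at B3LYP-D3(BJ)/def2-SVP in the gas phase for the methoxy member, 7.1 kcal/mol, is lower than that for the ethyl member, 11.7 kcal/mol.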